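`CC(=O)/[CH:8]=[N+:5](\C)[CH2-:9].C[CH:2]=[CH2:6]>>CC(=O)[C@@H:8]1[N:5](C)[CH2:9][CH2:6][C@H:2]1C`

`CC(=O)/[CH:8]=[N+:5](\C)[CH2-:9].FC(F)(F)[CH:2]=[CH2:6]>>CC(=O)[C@H:8]1[N:5](C)[CH2:9][CH2:6][C@@H:2]1C(F)(F)F`

The two reactions shown share their class: either one, taken from left to right as drawn, is a 1,3-dipolar cycloaddition of an azomethine ylide to an alkene.

The single change between the two structures is the group on the alkene: a methyl group in the methyl member, a trifluoromethyl group in the trifluoromethyl member. The left-hand side of each reaction holds two separate molecules, that alkene and the same azomethine ylide. In the ylide, N5 carries a formal positive charge and is double-bonded to C8, the carbon bearing the acetyl group, while the methylene end C9, bonded to N5, carries a formal negative charge. The double bond of the alkene joins C2 to the terminal carbon C6. The right-hand side holds one molecule, a five-membered ring containing one nitrogen atom. In both members C8-C2 forms and C9-C6 forms, two new bonds that close the ring. C2-C6 drops to a single bond, and the carbon-nitrogen double bond of the ylide stands as a single bond on the right-hand side, where the formal charges are gone. No bond breaks. The changed group sits directly on C2 on both sides: on the left on an alkene carbon, on the right on a ring carbon, and in each case on an atom whose bonds change.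

The four reaction energies are electronic energies, computed at B3LYP-D3(BJ)/def2-SVP; in the solvent model no structure is relaxed again: reactants and products stand as optimised in the gas phase; a difference of 1.0 kcal/mol or less is too close to call; above that, the lower reaction energy is the more negative or less positive one; for both members the reaction energy is taken between the separate, relaxed molecules of the two sides, right-hand side less left-hand side.

Taken in the gas phase, the reaction energy is -53.7 kcal/mol in the methyl member's case and -57.1 kcal/mol in the trifluoromethyl member's; the two differ by 3.4 kcal/mol, with the trifluoromethyl member the lower.

In a conductor-like polarizable continuum model of acetonitrile the methyl member shows a reaction energy of -50.4 kcal/mol, the trifluoromethyl member one of -53.2 kcal/mol: the trifluoromethyl member is lower in reaction energy by 2.8 kcal/mol.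

The trifluoromethyl member's reaction energy less the methyl member's equals the energy of an exchange on paper, in which the trifluoromethyl member's reaction runs forwards and the methyl member's backwards.

The step from the gas phase to the conductor-like model of acetonitrile changes the reaction energy of the methyl member by +3.3 kcal/mol and that of the trifluoromethyl member by +3.9 kcal/mol; that takes the difference from -3.4 kcal/mol to -2.8 kcal/mol: a change of 0.6 kcal/mol.

From 354 reactions of this class 381 pairs were formed and counted: by size, reaction energies shift by 4.3 kcal/mol in the median and differences change by 0.5 kcal/mol; eight in ten differences change by no more than 1.0 kcal/mol; ranking is possible in the gas phase for 298 pairs: in the conductor-like model of acetonitrile the ranking comes out the same in 280, opposite in none, too close to call in 18; this pair is part of that count.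

If a further pair from the class is to be judged, no correction is applied: the difference in the gas phase is taken over in the conductor-like model of acetonitrile, and eight times out of ten that misses by 1.0 kcal/mol or less; in 280 of the 298 ranked pairs the lower member stays the same; for a single reaction energy the median shift is 4.3 kcal/mol, two times the difference's 0.5 kcal/mol or more; agreement between the two settings is counted; the accuracy of the continuum model is a separate matter.

This pair: a change of 0.6 kcal/mol in the difference, within the 1.0 kcal/mol that covers eight pairs in ten; in the gas phase as in the conductor-like model of acetonitrile, the lower reaction energy belongs to the trifluoromethyl member.

How often such an estimate holds was counted on some computed cases of the class; for further cases it may hold less often.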